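Let us start with what is on the board. In `N#C[C:5]#[C:9]C#N` the two alkyne carbons C5 and C9 each carry a cyano group, and nothing else sits on them. In `C[S:3][OH:7]` the sulfur S3 carries a methyl group and the oxygen O7, and O7 carries the hydrogen H7. Now we write the whole step out: `N#C[C:5]#[C:9]C#N.C[S:3][OH:7]>>C[S@@:3](/[C:9](C#N)=[CH:5]/C#N)=[O:7]`.

As drawn, from left to right, this step is a syn addition of a sulfenic acid to an alkyne over five centres, giving the vinyl sulfoxide.

We can read the changes straight off the drawing. Two bonds form, C5-H7 and C9-S3, and O7-H7 breaks. C5-C9 is drawn triple on the left and double on the right, while S3-O7 is drawn single on the left and double on the right. Each cyano group stays on its carbon.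

So there is one saddle point between the two sides, and we want to know how high it stands. But what do we mean by high? Which kind of energy do we quote, and what becomes of the number when we change the kind or the method?

We need a convention to begin with: the level is ωB97M-V/def2-TZVP//B3LYP-D3(BJ)/def2-SVP in the gas phase, the energies are given in electronic energy and a barrier is counted from the separated molecules, unless something else is named. For our saddle point, the calculation arrives at a barrier of 5.8 kcal/mol above the separated molecules, in electronic energy at ωB97M-V/def2-TZVP//B3LYP-D3(BJ)/def2-SVP in the gas phase.

Now we go along the kinds of energy, one at a time. The next entry on the board is a barrier of 5.5 kcal/mol above the separated molecules, in electronic energy with zero-point energy at ωB97M-V/def2-TZVP//B3LYP-D3(BJ)/def2-SVP in the gas phase. Beneath it we write a barrier of 4.7 kcal/mol above the separated molecules, in enthalpy at ωB97M-V/def2-TZVP//B3LYP-D3(BJ)/def2-SVP in the gas phase.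

The quantity that transition state theory places in the exponent of the rate constant comes next: the gap between the saddle point and the starting molecules in their chosen standard state.

For this step we write down a barrier of 16.0 kcal/mol above the separated molecules, in free energy (harmonic, 1 atm) at ωB97M-V/def2-TZVP//B3LYP-D3(BJ)/def2-SVP in the gas phase. The treatment of the low modes gives us another entry, a barrier of 16.3 kcal/mol above the separated molecules, in free energy (low modes after Grimme, 1 atm) at ωB97M-V/def2-TZVP//B3LYP-D3(BJ)/def2-SVP in the gas phase. The standard state is our remaining choice, and its two entries are a barrier of 14.1 kcal/mol above the separated molecules, in free energy (harmonic, 1 M) at ωB97M-V/def2-TZVP//B3LYP-D3(BJ)/def2-SVP in the gas phase and a barrier of 14.5 kcal/mol above the separated molecules, in free energy (low modes after Grimme, 1 M) at ωB97M-V/def2-TZVP//B3LYP-D3(BJ)/def2-SVP in the gas phase.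

Now we hold the geometries still and change the method instead. One set of structures, the saddle point and the minima on both sides as optimised at B3LYP-D3(BJ)/def2-SVP, gives a barrier in electronic energy above the separated molecules in the gas phase of 2.6 kcal/mol at B3LYP-D3(BJ)/def2-SVP, 3.0 kcal/mol at B3LYP-D3(BJ)/def2-TZVP, 9.1 kcal/mol at ωB97X-D/6-311+G(d,p), 6.2 kcal/mol at ωB97X-D/def2-TZVP and 5.8 kcal/mol at ωB97M-V/def2-TZVP.

Let us take these against the level of the geometry, one line at a time. On the first line, from B3LYP-D3(BJ)/def2-SVP to B3LYP-D3(BJ)/def2-TZVP//B3LYP-D3(BJ)/def2-SVP the barrier, counted from the separated molecules, moves by 0.4 kcal/mol: the two values count as about the same; both barriers are in electronic energy in the gas phase. On the second line, from B3LYP-D3(BJ)/def2-SVP to ωB97X-D/def2-TZVP//B3LYP-D3(BJ)/def2-SVP the barrier, counted from the separated molecules, rises by 3.6 kcal/mol; both barriers are in electronic energy in the gas phase. On the third line, from B3LYP-D3(BJ)/def2-SVP to ωB97X-D/6-311+G(d,p)//B3LYP-D3(BJ)/def2-SVP the barrier, counted from the separated molecules, rises by 6.5 kcal/mol; both barriers are in electronic energy in the gas phase.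

And where does the step lead, once we are over the saddle point? The step shows a -32.1 kcal/mol reaction energy between the minima at the two ends of the path, in electronic energy at ωB97M-V/def2-TZVP//B3LYP-D3(BJ)/def2-SVP in the gas phase. It also shows a -20.0 kcal/mol reaction energy between the minima at the two ends of the path, in electronic energy at B3LYP-D3(BJ)/def2-SVP in the gas phase.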